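Which bonds have to be made and broken to turn the ring into the open chain in `N#C[C@@H:1]1[C:9](=O)[CH:6]=[C:8]1c1ccccc1F>>N#C/[CH:1]=[C:8](/c1ccccc1F)[CH:6]=[C:9]=O`, and what stands at each reacting atom?

The step drawn here, read from left to right, is an electrocyclic ring opening of a cyclobutenone to a vinylketene.

C9-C1 has to break, and no new bond joins two atoms that were apart. The reactant, `N#C[C@@H:1]1[C:9](=O)[CH:6]=[C:8]1c1ccccc1F`, is a four-membered all-carbon ring holding a ketone carbonyl and a ring double bond. In the drawing, C9 carries the carbonyl oxygen and is bonded to C1 and C6. C6 bears one hydrogen and is double-bonded to C8. C8 bears the ortho-fluorophenyl ring. C1 bears the cyano group and one hydrogen, and it is a stereocentre. The product, `N#C/[CH:1]=[C:8](\[CH:6]=[C:9]=O)c1ccccc1F`, is an open chain running from C1 through C8 and C6 to C9 and its oxygen. C8-C1 rises to a double bond, C6-C8 drops to a single bond, and C9-C6 rises to a double bond. C9, now bonded to two atoms, is the middle carbon of the ketene unit. C1 is a stereocentre no more, and across C8-C1 the cyano group is drawn trans to the fluorophenyl ring.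

Only the level of the energy changes: the geometries are those of B3LYP-D3(BJ)/def2-SVP; electronic energies in the gas phase are used throughout; each reaction energy is taken between the minima at the two ends of the path. From M06-2X/def2-TZVP to ωB97M-V/def2-TZVP this step's reaction energy goes from -3.4 kcal/mol to -1.3 kcal/mol; the shift is +2.1 kcal/mol. For this class (127 counted steps), the shift has its median at +2.6 kcal/mol; +2.1 kcal/mol to +3.4 kcal/mol holds eight of ten; among those counted, this step lies at the lower end of that span. For a further step in this class, add 2.6 kcal/mol to its reaction energy at M06-2X/def2-TZVP to estimate the one at ωB97M-V/def2-TZVP, allowing 0.8 kcal/mol, that span's farthest reach from its median; such a margin covers the move from one level to the other and says nothing of the error left at the second. This step by the rule: -3.4 kcal/mol plus 2.6 kcal/mol comes to -0.8 kcal/mol; the value computed at ωB97M-V/def2-TZVP is -1.3 kcal/mol; the difference, 0.5 kcal/mol, is inside the margin.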